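`C[C@@:1]12C[C@@H](Oc3ccccc3)[C@@H:4]([N:7]=[N:5]1)[N:6]=[N:3]2`

A: C1 carries a methyl group and C4 a hydrogen, and the ring carbon next to C4 bears a phenoxy group: `C[C@@:1]12C[C@@H](Oc3ccccc3)[C@@H:4]([N:7]=[N:5]1)[N:6]=[N:3]2>>C[C:1]1=[N:5][N:7]=[CH:4][C@H](Oc2ccccc2)C1.[N:6]#[N:3]`.

B: What links C1 and C4 in the reactant?

A: Three bridges: N3 with N6, N5 with N7, and the two-carbon bridge that holds the phenoxy group. Each pair of bridges closes a six-membered ring.

B: And what has to change?

A: C1-N3 breaks and N6-C4 breaks, and N3 with N6 leaves as dinitrogen. C1-N5 rises to a double bond, C4-N7 rises to a double bond, N3-N6 rises to a triple bond, and N7-N5 drops to a single bond. What remains is a six-membered ring with the methyl group on C1 and the phenoxy group on the carbon next to C4. As drawn, from left to right, this step is a retro-Diels-Alder loss of dinitrogen from the bridged adduct of an azine and an alkene or allene.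

B: Which level gave the structures?

A: The saddle point and the minima on both sides were optimised at B3LYP-D3(BJ)/def2-SVP in the gas phase. Three other levels enter as single points on those geometries: PBE0-D3(BJ)/def2-SVP, PBE0-D3(BJ)/def2-TZVP and ωB97X-D/def2-SVP.

B: Then two questions are open. What does each of those levels do to the barrier, and how high is the barrier at each?

A: The shifts come ahead of the barriers, and one convention serves for both: what follows is electronic energy at B3LYP-D3(BJ)/def2-SVP in the gas phase, with each barrier counted from the reactant at its lowest located minimum, wherever nothing else is named.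

B: Start with the level that keeps the basis set of the geometry and swaps the functional.

A: In electronic energy in the gas phase, the change from B3LYP-D3(BJ)/def2-SVP to PBE0-D3(BJ)/def2-SVP//B3LYP-D3(BJ)/def2-SVP raises the barrier, counted from the reactant at its lowest located minimum, by 3.6 kcal/mol.

B: And that functional with the other basis set?

A: In electronic energy in the gas phase, the change from B3LYP-D3(BJ)/def2-SVP to PBE0-D3(BJ)/def2-TZVP//B3LYP-D3(BJ)/def2-SVP raises the barrier, counted from the reactant at its lowest located minimum, by 2.6 kcal/mol.

B: What about the remaining level?

A: In electronic energy in the gas phase, the change from B3LYP-D3(BJ)/def2-SVP to ωB97X-D/def2-SVP//B3LYP-D3(BJ)/def2-SVP raises the barrier, counted from the reactant at its lowest located minimum, by 4.3 kcal/mol.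

B: Now the barriers, in that order, opening with the level of the geometry.

A: The step faces a 9.8 kcal/mol barrier above the reactant at its lowest located minimum, in electronic energy at B3LYP-D3(BJ)/def2-SVP in the gas phase. With the first single point, the same saddle point stands at a 13.4 kcal/mol barrier above the reactant at its lowest located minimum, in electronic energy at PBE0-D3(BJ)/def2-SVP//B3LYP-D3(BJ)/def2-SVP in the gas phase. The second single point gives the step a 12.4 kcal/mol barrier above the reactant at its lowest located minimum, in electronic energy at PBE0-D3(BJ)/def2-TZVP//B3LYP-D3(BJ)/def2-SVP in the gas phase. The third gives it a 14.1 kcal/mol barrier above the reactant at its lowest located minimum, in electronic energy at ωB97X-D/def2-SVP//B3LYP-D3(BJ)/def2-SVP in the gas phase.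

B: How does the whole step come out, from the bridged reactant to the ring and dinitrogen?

A: The level of the geometry gives a reaction energy that comes to -32.7 kcal/mol between the separate, relaxed molecules of the two sides, in electronic energy at B3LYP-D3(BJ)/def2-SVP in the gas phase. The first single point gives a reaction energy that comes to -24.7 kcal/mol between the separate, relaxed molecules of the two sides, in electronic energy at PBE0-D3(BJ)/def2-SVP//B3LYP-D3(BJ)/def2-SVP in the gas phase. The second gives a reaction energy that comes to -28.2 kcal/mol between the separate, relaxed molecules of the two sides, in electronic energy at PBE0-D3(BJ)/def2-TZVP//B3LYP-D3(BJ)/def2-SVP in the gas phase. The third gives a reaction energy that comes to -31.9 kcal/mol between the separate, relaxed molecules of the two sides, in electronic energy at ωB97X-D/def2-SVP//B3LYP-D3(BJ)/def2-SVP in the gas phase. Outside that comparison, ωB97M-V/def2-TZVP, which benchmarks usually find more accurate, gives this step a reaction energy of -36.4 kcal/mol on the same geometries.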